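Buta-diene, a chain of four carbons with two double bonds at its ends, meets an aldehyde whose carbonyl carbon bears an isopropyl group: `[CH2:7]=[CH:9][CH:2]=[CH2:3].CC(C)[CH:4]=[O:1]>>CC(C)[C@H:4]1[CH2:7][CH:9]=[CH:2][CH2:3][O:1]1`. The product as drawn is a six-membered ring that holds one oxygen and one double bond. Two bonds form, C7-C4 and C3-O1.

In the computed path, at the reactant end of the path the two partners lie side by side in one complex.

The Wiberg bond orders (IAO basis, at B3LYP-D3(BJ)/def2-SVP) of the bonds that change, each at the reactant end of the path, at the transition state and at the product end: C7-C4 0.01, 0.47, 0.99; C3-O1 0.01, 0.37, 0.98; C9-C2 1.10, 1.42, 1.91; C7-C9 1.89, 1.41, 1.03; C2-C3 1.90, 1.47, 1.02; C4-O1 1.91, 1.43, 0.94.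

C7-C4 makes up 58% of the stretching of the two forming bonds in the transition state's imaginary mode (547i cm-1): the largest share.

The IAO charges on the labelled atoms, at B3LYP-D3(BJ)/def2-SVP, in e, again at the reactant end of the path, the transition state and the product end: C7 -0.28, -0.29, -0.26; C9 -0.14, -0.09, -0.14; C2 -0.14, -0.19, -0.17; C3 -0.28, -0.13, -0.04; C4 0.28, 0.17, 0.10; O1 -0.39, -0.45, -0.40.

C4 is the carbonyl carbon of the aldehyde, bonded to O1 and to the isopropyl group. In the calculation, the largest shift toward negative charge among the labelled atoms on the way to the transition state is C4's: 0.11 e.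

C3 is the methylene end of the diene that becomes bonded to the oxygen O1; its neighbour in the chain is C2. By the same charges, among the labelled atoms C3 has become more positive by 0.15 e on the way to the transition state, more than any other.

Added up over the changing bonds that end at one atom, the Wiberg orders at the reactant end of the path, at the transition state and at the product end come to: C4 (C7-C4 and C4-O1): 1.92, 1.90, 1.93, the same within 0.10 at all three; C3 (C3-O1 and C2-C3): 1.91, 1.84, 2.00, at the transition state neither lowest nor highest by as much as 0.10.

The reacting atoms of the diene and of the carbonyl group make up a ring of six atoms at the endo transition state, and the calculation gives a barrier in electronic energy above the separated molecules at ωB97M-V/def2-TZVP//B3LYP-D3(BJ)/def2-SVP in the gas phase that comes to 26.6 kcal/mol.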